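I take the drawing as it stands: `O=C([C@H](c1ccccc1)[N:3](CCC[CH2:6][Br:5])CCN1CCCCC1)NCc1cc(C(F)(F)F)cc(C(F)(F)F)c1>>[N+:3]1([C@@H](c2ccccc2)C(NCc2cc(cc(c2)C(F)(F)F)C(F)(F)F)=O)(CCN2CCCCC2)[CH2:6]CCC1.[Br-:5]`. The forecaster reasoned that a neutral molecule would be turning into separated charges. The drawing shows a displacement of bromide by an amine of the same chain, which closes a ring. I read the structures for myself. In the reactant N3 carries three carbon groups. One of them is a chain of four carbons that ends in C6, with Br5 on it. The new ring in the product has five members, its nitrogen bears a positive charge, and bromide is a separate ion. N3-C6 forms. C6-Br5 breaks.

Back to the forecaster. It reasoned that the transition state should be late and strongly polar. It expected the separating charges to push the barrier up. The forecaster judged that a primary carbon like C6 would be open to backside attack. It expected bromide to be a good leaving group. The forecaster argued that the branched benzylic carbon and two chains on N3 would hold back the attack. It thought the adjacent amide carbonyl and phenyl group would reduce the nucleophilicity of N3. The forecaster assumed that the short tether would bend the attack away from a straight line at some cost. It reasoned that the same tether would build in the close approach and freeze only a few rotors. The forecaster expected the amide hydrogen to reach the departing bromide and ease the growing negative charge. It pictured the ammonium centre staying close to the bromide as a contact ion pair. It guessed a figure for the barrier from that balance. The forecaster inferred that a late transition state would have C6-Br5 strongly stretched. It expected N3-C6 to be fairly advanced.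

I leave that forecast standing and turn to the calculation. The origin of the coordinates and energies is OrbMol v2, which is a neural network potential. Barriers count from the starting minimum, as gas-phase free energy (298 K, 1 atm, low modes after Grimme), if nothing else is said.

I commit to the height first. The computation finds a barrier of 26.6 kcal/mol. The blind guess of 24.0 kcal/mol for the barrier was 2.6 kcal/mol too low. The step as a whole comes with a reaction energy of -7.7 kcal/mol, from one end of the path to the other, where the products remain together as an ion pair. The path began from a single initial conformer.

Now the two bonds. Wiberg bond orders are those of GFN2-xTB. The saddle point carries a bond order of 0.37 for N3-C6 in the transition structure beside a bond order of 0.49 for C6-Br5.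

Next, the bond that breaks. In the reactant I find a C6-Br5 separation of 1.96 Å at the reactant end. The saddle point has C6-Br5 of length 2.58 Å in the transition structure. The forecast of 2.60 Å for C6-Br5 lay 0.02 Å too long.

Now the bond that forms. In the product I find N3-C6 measuring 1.53 Å at the path's end. The saddle point gives N3-C6 measuring 2.00 Å at the saddle point. The forecast of 2.08 Å for N3-C6 ended up 0.08 Å too long. The potential approximates ωB97M-V/def2-TZVPD.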